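`Fc1cc(F)cc([C:8]([CH:5]=[C:3]=[O:10])=[O:6])c1.C[C:4]#[C:2]C`

A difluorophenyl ring, with a fluorine atom at each meta position, sits on the carbonyl carbon C8, and a methyl group sits on each of the alkyne carbons C2 and C4, in the reaction as drawn: `Fc1cc(F)cc([C:8]([CH:5]=[C:3]=[O:10])=[O:6])c1.C[C:4]#[C:2]C>>C[c:4]1[o:6][c:8](-c2cc(F)cc(F)c2)[cH:5][c:3](=[O:10])[c:2]1C`. As drawn, from left to right, this step is a [4+2] cycloaddition of an alpha-oxoketene with an alkyne to a 4H-pyran-4-one.

In `[O:10]=[C:3]=[CH:5][C:8](=[O:6])c1cc(F)cc(F)c1` the atoms O6, C8, C5, C3 and O10 make up an open chain with an oxygen at each end. O6 is the ketone oxygen, double-bonded to C8. C8 bears the aryl ring and is joined by a single bond to C5. C5 carries one hydrogen and is double-bonded to C3, and C3 holds O10 by a double bond, which gives the ketene unit its two adjacent double bonds. In `C[C:4]#[C:2]C` a triple bond joins C2 and C4, and each of these carbons bears its methyl group and nothing else. The alkyne is symmetric as drawn, and the labels alone tell its two ends apart.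

O6 and C3 are the ends of the four-atom stretch O6, C8, C5, C3, and the two new bonds join these ends to the alkyne. O6-C4 forms. C3-C2 forms. Two bonds form and none breaks. C8-C5 rises to a double bond. O6-C8 drops to a single bond. C5-C3 drops to a single bond. C4-C2, a triple bond in the alkyne, is a double bond in the product. The new ring in `C[c:4]1[o:6][c:8](-c2cc(F)cc(F)c2)[cH:5][c:3](=[O:10])[c:2]1C` is six-membered and contains one oxygen, O6; the two methyl groups stand on the adjacent ring carbons C4 and C2, the aryl ring on C8, and O10 outside the ring on C3.

B3LYP-D3(BJ)/def2-SVP, gas phase, for energies, geometries and harmonic frequencies alike; in this class two molecules meet at the saddle point, and both barriers count from the separated molecules. Zero-point energy is what a molecule's vibrations keep at absolute zero; a barrier takes in its change from starting point to saddle point. In electronic energy 12.6 kcal/mol, with zero-point energy 13.9 kcal/mol: this reaction's correction comes to +1.3 kcal/mol. 239 reactions counted for the class: a median correction of +1.0 kcal/mol, four in five between +0.7 kcal/mol and +1.3 kcal/mol. A margin of 0.3 kcal/mol around the electronic barrier plus 1.0 kcal/mol took in at least four in five of these reactions: keep it for a further reaction. This reaction's own sum, 13.6 kcal/mol, misses the computed 13.9 kcal/mol by 0.3 kcal/mol: inside the margin. On the same geometries the more reliable ωB97M-V/def2-TZVP gives this step an electronic barrier of 20.1 kcal/mol.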